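A forecaster with only the structures would look at once for a diene and a dienophile on the same chain. The step as drawn is `FC(F)(F)/[CH:9]=[CH:6]/CCC/[CH:4]=[CH:8]/[CH:5]=[CH:3]/Cl>>FC(F)(F)[C@H:9]1[C@@H:6]2CCC[C@H:4]2[CH:8]=[CH:5][C@H:3]1Cl`. As drawn, from left to right, this step is an intramolecular Diels-Alder reaction.

The chain carries a chlorine on C3 and a trifluoromethyl group on C9, and a three-carbon tether links C4 to C6. Two bonds form, C4-C6 and C3-C9. C4-C6 closes a five-membered ring. The six-membered ring of the product holds C3, C5, C8, C4, C6 and C9. C8-C5 rises to a double bond, while C4-C8, C5-C3 and C6-C9 each drop to a single bond. What has to be known before anything can be claimed? Three things: how long the new bonds are at the transition state, how far the bonds have travelled there, and how high the barrier stands.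

The forecaster reasoned that the trifluoromethyl group should place the largest acceptor coefficient on C6. It reasoned that the chlorine on C3 should put the larger donor coefficient on C4. It argued that the short tether should hold C4 and C6 close from the outset. The forecaster concluded that C4-C6 should be the shorter forming bond at the transition state, with C3-C9 expected to stay the longer.

For the climb, the forecaster argued that freezing the tether should cost less than a bimolecular reaction would. It judged that the trans fusion would ask more of the tether than the cis alternative. It assumed that the chlorine would add no help. The forecaster judged the dienophile moderately activated and the diene unactivated, and it inferred its barrier from that balance. The forecaster pictured the transition state as central.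

Does one saddle point connect the two ends? The calculation locates a structure with a single imaginary frequency of 441i cm-1, and the path runs in one stage. The ring fusion there is trans.

How long are the new bonds at that point? The optimised structure has a C4-C6 distance of 2.13 Å at the transition state. The forecast of 2.15 Å for C4-C6 is 0.02 Å longer than the calculated value and counts as a hit. The other new bond shows a C3-C9 distance of 2.36 Å. The forecast of 2.40 Å for C3-C9 is 0.04 Å longer than the calculated value and counts as a hit. For scale, the calculation adds a C4-C6 distance of 1.54 Å at the product end of the path and a C3-C9 distance of 1.56 Å. Which motion carries the system across? C4-C6 makes up 52% of the stretching of the two forming bonds in the imaginary mode, and C3-C9 makes up 48% of the stretching of the two forming bonds in the imaginary mode.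

The next question is how far the bonds have travelled. By bond order is meant the Wiberg bond order in the IAO basis, by charge the IAO charge, at B3LYP-D3(BJ)/def2-SVP. The saddle point has C8-C5 with a bond order of 1.40 at the transition state and C4-C8 with a bond order of 1.43. Beside them come C5-C3 with a bond order of 1.47 and C6-C9 with a bond order of 1.45. The new bonds show C4-C6 with a bond order of 0.40 and C3-C9 with a bond order of 0.32. C4-C6 has covered 41% of the way to its product bond order, and C3-C9 has covered 33% of the way to its product bond order. The two forming bonds have made 37% of their change in bond order on average. The blind forecast that the transition state would be central does not hold: this is an early transition state.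

How high, then, is the climb? Unless the sentence names something else, read every energy as free energy (low modes after Grimme, 1 atm) at ωB97M-V/def2-TZVP on geometries from B3LYP-D3(BJ)/def2-SVP in the gas phase and every barrier as measured from the reactant at its lowest located minimum. The whole step has a reaction energy of -28.5 kcal/mol in free energy (low modes after Grimme, 1 atm) between the reactant and the product, each at its lowest located minimum at ωB97M-V/def2-TZVP//B3LYP-D3(BJ)/def2-SVP in the gas phase. To reach the saddle point the reactant faces a barrier that comes to 32.3 kcal/mol in free energy (low modes after Grimme, 1 atm) above the reactant at its lowest located minimum at ωB97M-V/def2-TZVP//B3LYP-D3(BJ)/def2-SVP in the gas phase. The blind forecast of 28.0 kcal/mol for the barrier in free energy (low modes after Grimme, 1 atm) above the reactant at its lowest located minimum at ωB97M-V/def2-TZVP//B3LYP-D3(BJ)/def2-SVP in the gas phase lies 4.3 kcal/mol under the calculated value.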